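`[CH3:8][OH:5].CC(C)(C)C/[CH:9]=[N:1]/C`

The reacting carbon of the alcohol, C8, carries three hydrogens and the oxygen O5, and O5 carries the single hydrogen H5; on the imine, C9 carries one hydrogen and a methylene group bearing a tert-butyl group, while N1 carries a methyl group: `[CH3:8][OH:5].CC(C)(C)C/[CH:9]=[N:1]/C>>[CH2:8]=[O:5].CC(C)(C)C[CH2:9][NH:1]C`. The step drawn here, read from left to right, is an uncatalysed transfer of two hydrogens from an alcohol to an imine. The alcohol is methanol, `[CH3:8][OH:5]`, and C8 bears no carbon substituent. The imine, `C/[N:1]=[CH:9]/CC(C)(C)C`, has its carbon-nitrogen double bond between C9 and N1. C9 is the carbon end of that bond and bears the chain; the quaternary carbon of the chain stands two bonds from C9, with the methylene group between them. All four molecules as drawn are neutral, and none contains a ring. Two hydrogens pass from the alcohol to the imine. H8 sits on C8, and H5 sits on O5. H8-C8 breaks and H8-C9 forms, which places H8 on the carbon end of the imine. O5-H5 breaks and H5-N1 forms, which places H5 on the nitrogen end. In the same step C8-O5 rises to a double bond and C9-N1 drops to a single bond. Two bonds form and two break, and all four are bonds to hydrogen. The hydrogens alone pass between the molecules: no bond joins C8 or O5 to C9 or N1. The products are formaldehyde, `C=O`, with its new carbon-oxygen double bond, and the secondary amine `C[NH:1][CH2:9]CC(C)(C)C`, in which C9 now bears two hydrogens and N1 bears one hydrogen beside its methyl group. Both barriers are electronic energies in the gas phase, counted from the separated molecules, on geometries from B3LYP-D3(BJ)/def2-SVP. From B3LYP-D3(BJ)/def2-SVP to B3LYP-D3(BJ)/def2-TZVP this step's barrier goes from 19.0 kcal/mol to 24.8 kcal/mol: by +5.8 kcal/mol. Eight of ten of the 50 steps of its class computed alike show a move between +5.0 kcal/mol and +6.8 kcal/mol, with a median of +5.7 kcal/mol: this step lies inside that span. For a next step of this class computed alike: add the class's median to the barrier at B3LYP-D3(BJ)/def2-SVP and allow for 1.1 kcal/mol: in eight of ten or more of these steps the sum lay that near the barrier at B3LYP-D3(BJ)/def2-TZVP. This step's own sum, 24.7 kcal/mol, misses its barrier at B3LYP-D3(BJ)/def2-TZVP by 0.1 kcal/mol: within the allowance; without the median added the miss is 5.8 kcal/mol; this step is itself among the 50 steps counted.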